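Question: in `CN[O:5][CH2:9][O:3][CH:1](C)C>>CN[O:5][CH:1](C)C.[O:3]=[CH2:9]`, at which of the three places along the path is the oxygen atom between the isopropyl group and the methylene group most negative?

Answer. The reactant `CN[O:5][CH2:9][O:3][CH:1](C)C` is an open chain in which a methylene group links an isopropoxy oxygen to the oxygen of a methylaminooxy group. The products are `CN[O:5][CH:1](C)C` and formaldehyde, `[O:3]=[CH2:9]`. As drawn, C1-O5 forms, C1-O3 breaks and C9-O5 breaks, and the reacting atoms make a ring of four atoms at the transition state. In the calculation, the product end of the path is one complex in which the product molecules lie side by side.

Reactant end of the path, transition state, product end: in that order, the labelled atoms' IAO charges, at B3LYP-D3(BJ)/def2-SVP, in e: C1 0.11, 0.13, 0.13; O3 -0.41, -0.62, -0.38; C9 0.14, 0.17, 0.16; O5 -0.32, -0.30, -0.34.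

O3 is the ether oxygen that joins the isopropyl carbon to the methylene carbon and becomes the carbonyl oxygen of formaldehyde; at the transition state O3 is more negative than at the reactant end of the path, by 0.21 e, and than at the product end, by 0.24 e. Taken together, the labelled atoms bear more charge, whatever its sign, at the transition state than at either end of the path.

Bond by bond, the Wiberg order (IAO basis, at B3LYP-D3(BJ)/def2-SVP) at the reactant end of the path, the transition state, the product end: C1-O5 0.01, 0.30, 0.92; C1-O3 0.92, 0.23, 0.00; C9-O5 0.97, 0.72, 0.06; C9-O3 0.98, 1.32, 1.92.

C1-O3 ties the isopropyl carbon to the ether oxygen, and C9-O5 ties the methylene carbon to the oxygen next to nitrogen; among the bonds that form or break the one furthest along at the transition state is C1-O3, which breaks, at 75% of its change in bond order; the one least far along is C9-O5, which breaks, at 27%. In the mode that belongs to the single imaginary frequency of 356i cm-1 at the transition state, C1-O3 has the largest share of the stretching of the three forming and breaking bonds: 50%. Added up over the changing bonds that end at one atom, the Wiberg orders at the reactant end of the path, at the transition state and at the product end come to: O3 (C1-O3 and C9-O3): 1.90, 1.55, 1.92, lowest at the transition state. Where a labelled atom with two or more changing bonds is more negative at the transition state than at either end of the path, the sum of these bonds' orders is lowest at the transition state, by 0.10 or more against both ends, in 95 of every 100 such atoms in the steps computed for this set as this one was, neither lowest nor highest by that much in 5, and highest in 0; O3 belongs to the 95 with the lowest sum at the transition state.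

For the passage of the isopropyl carbon C1 from one oxygen to the other, the calculation gives a barrier of 72.3 kcal/mol in electronic energy above the minimum at the reactant end of the path at ωB97M-V/def2-TZVP//B3LYP-D3(BJ)/def2-SVP in the gas phase.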